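`Fc1ccc([C:8]#[C:4][CH2:3][O:1][CH:6]=[CH2:7])cc1`

Which bonds change when this propargyl vinyl ether rearranges, and how high is the barrier of the step? In the starting ether, C8 carries a para-fluorophenyl ring and is joined by a triple bond to C4. C4 is bonded to the methylene carbon C3, and C3 to the ether oxygen O1. O1 bears a vinyl group, whose inner carbon C6 holds one hydrogen and whose terminal methylene end is C7. The reaction as drawn is `Fc1ccc([C:8]#[C:4][CH2:3][O:1][CH:6]=[CH2:7])cc1>>Fc1ccc([C:8]([CH2:7][CH:6]=[O:1])=[C:4]=[CH2:3])cc1`.

Reading along the chain gives C8, C4, C3, O1, C6 and C7: six atoms in a row, with the triple bond at one end, the double bond at the other and three single bonds between them. The middle bond of that chain is O1-C3, and the two outer atoms are C8 and C7. The product shows what becomes of each. C8 keeps the para-fluorophenyl ring and now carries C7 as a methylene group, and C7 leads on to C6, which holds one hydrogen and a double bond to O1: an aldehyde. C8 is also double-bonded to C4, and C4 is double-bonded to C3, a terminal methylene end, so the other side of the product is an allene.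

One bond forms, C7-C8, and one breaks, O1-C3. The oxygen thus leaves the propargyl carbon C3 and stays on the vinyl carbon C6, while the new carbon-carbon bond links the two outer atoms. The other four bonds of the chain only change order. No bond of the para-fluorophenyl ring changes, and the fluorine stays where it is. At the transition state the reacting atoms form a ring of six atoms: O1, C3, C4, C8, C7 and C6.

No structure was relaxed in a solvent: each number there rests on single points at the gas-phase geometries and is set against the gas phase; energies are electronic, at B3LYP-D3(BJ)/def2-SVP, the barrier counted from the minimum at the reactant end of the path; 0.5 kcal/mol or less counts as about the same. The calculation finds a barrier of 28.1 kcal/mol in the gas phase for this rearrangement. None of the four media moves the barrier by more than 0.5 kcal/mol: acetonitrile up 0.2 in the conductor-like model and up 0.5 in SMD, toluene up 0.1 and up 0.2: all four count as about the same as in the gas phase. Charges are IAO charges. The labelled atoms are O1, C3, C4, C6, C7 and C8 as drawn: C7-C8 forms, O1-C3 breaks, C6-O1 and C3-C4 rise to double bonds, C7-C6 drops to a single bond, and C4-C8 drops from a triple to a double bond. Signs aside, the labelled atoms bear 0.17 e more charge at the transition state than at the reactant end of the path. In every 100 of the 2,962 steps computed alike whose labelled atoms bear over 0.10 e more charge, signs aside, at the transition state, acetonitrile in the conductor-like model lowers the barrier in 71, raises it in 9 and leaves it about the same in 20: this step belongs to the 20 with about the same barrier; in SMD acetonitrile leaves this step's barrier about the same.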